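Take nothing on trust and begin with the drawing: `CC(C)(C)O/[C:3]([CH:9]=[CH2:1])=[CH:2]/[CH:5]=[C:8]=O>>CC(C)(C)O[C:3]1=[CH:9][CH2:1][C:8](=O)[CH:5]=[CH:2]1`. The tert-butoxy group sits on C3. That same carbon also carries C9, whose double bond runs out to the methylene end C1, and C2, which leads through C5 to C8. C8 is the ketene carbon, doubly bonded to C5 and to oxygen. C1 bears only hydrogens beside its link to C9, and C8 bears no group other than that oxygen. The tert-butoxy group therefore stands on neither atom that has to join. The product as drawn contains a six-membered ring.

The step drawn here, read from left to right, is a six-electron ring closure of a dienylketene to a cyclohexa-2,4-dienone.

What must change? C8-C1 forms, and it is the one new bond. Nothing is drawn as breaking. C8-C5, C2-C3 and C9-C1 each drop to a single bond, while C5-C2 and C3-C9 each rise to a double bond. Those are the drawn ends, and they say nothing about the route between them. Bond orders are Wiberg bond orders in the IAO basis and charges are IAO charges, at B3LYP-D3(BJ)/def2-SVP.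

What has to be known next is the shape of the saddle point. How close are the two ring ends there? The optimised structure has C8-C1 measuring 2.22 Å at the transition state, set against C8-C1 measuring 1.53 Å at the product end of the path. How much of the new bond exists at that point? C8-C1 has covered 28% of the way to its product bond order at the transition state. And what of the three bonds that become single? The transition state carries C8-C5 with a bond order of 1.46, C2-C3 with a bond order of 1.49 and C9-C1 with a bond order of 1.59. The two that become double? Here the values are C5-C2 with a bond order of 1.29 and C3-C9 with a bond order of 1.23.

Does either ring end take up charge on the way? The ketene carbon shows a charge of 0.43 e on C8 at the reactant end of the path and a charge of 0.39 e on C8 at the transition state. The methylene end shows a charge of -0.29 e on C1 at the reactant end of the path and a charge of -0.33 e on C1 at the transition state.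

Where does this point lie between reactant and product? The saddle point is early. Is any intermediate stage hidden along the way? The path runs in one stage.

Only now comes the question of height, and a sceptic asks first what the energies refer to. The level is PBE0-D3(BJ)/def2-TZVP//B3LYP-D3(BJ)/def2-SVP in the gas phase and the energies are given in electronic energy, unless something else is named; a barrier is counted from the reactant at its lowest located minimum. Does the height hang on one functional? The barrier in electronic energy above the reactant at its lowest located minimum in the gas phase, always with the saddle point and the minima on both sides as optimised at B3LYP-D3(BJ)/def2-SVP, comes to 10.8 kcal/mol at B3LYP-D3(BJ)/def2-SVP, 11.8 kcal/mol at B3LYP-D3(BJ)/def2-TZVP, 13.5 kcal/mol at ωB97M-V/def2-TZVP, 13.7 kcal/mol at ωB97X-D/6-311+G(d,p) and 10.5 kcal/mol at PBE0-D3(BJ)/def2-TZVP. Does a surrounding continuum move it? Going from the gas phase to the SMD (solvation model based on density) continuum model of acetonitrile at B3LYP-D3(BJ)/def2-SVP, in electronic energy, moves the barrier, counted from the reactant at its lowest located minimum, by 0.3 kcal/mol, which counts as about the same. For the other medium, going from the gas phase to the SMD (solvation model based on density) continuum model of toluene at B3LYP-D3(BJ)/def2-SVP, in electronic energy, moves the barrier, counted from the reactant at its lowest located minimum, by 0.7 kcal/mol, which counts as about the same.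

Where does the step end? The ring closure finishes with a reaction energy in electronic energy between the separate, relaxed molecules of the two sides at PBE0-D3(BJ)/def2-TZVP//B3LYP-D3(BJ)/def2-SVP in the gas phase that comes to -28.2 kcal/mol.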